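What barrier does this pyridone step have, and where do the two moving protons sit at its transition state?

Let us begin as a forecaster did, with the structures and the bonds that change in view and with no number of the calculation in sight. The reaction as drawn is `CCC[NH2+:9][C@@:5](C1CC[C@@H](C=1c1ccccc1)O)(OCC(F)(F)F)[O-:10].[c:6]1(=[O:8])cccc[nH:3]1>>C(C(F)(F)F)O[C@:5]([NH:9]CCC)([OH:10])C1=C([C@@H](O)CC1)c1ccccc1.c1[c:6]([OH:8])[n:3]ccc1`

In kind, the step is a proton relay by way of 2-pyridone that turns a zwitterionic tetrahedral adduct into the neutral one.

Read the drawing slowly. In the substrate, C5 carries O10 with a formal negative charge, N9 with a formal positive charge, a trifluoroethoxy group and a five-membered ring. N9 also bears H9. In the pyridone, N3 bears H3 and C6 carries O8. In the products, O10 bears the former H3 and O8 bears the former H9, while N3 has lost H3 and N9 has lost H9. So two bonds form, O10-H3 and H9-O8, and two bonds break, N9-H9 and N3-H3.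

Now the forecaster's thinking. The forecaster reasoned that the substrate should be badly unstable in the gas phase, with a negative oxygen one carbon away from a positive ammonium nitrogen. It expected charge neutralisation to supply a very large driving force. The forecaster judged that the trifluoroethoxy group should temper the basicity of O10 only a little. The forecaster based its barrier on two thoughts: that the step should be strongly downhill, and that the substrate should barely count as a minimum. For the lengths, the forecaster reasoned that O10 should be the strongest driver of the step. It pictured H3 as close to O10 in the transition structure. The forecaster reasoned that the loss of H3 from N3 should make O8 a better base. It expected H9 to sit nearer N9 or to be roughly shared. The H9-O8 contact should be short of a formed bond.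

Now we can turn to the calculation.

The energies and structures are those of the neural network potential OrbMol v2.

The scale is gas-phase electronic energy, from the minimum at the start of the path; at the start of the path the molecules lie together as a single complex.

The energy balance of the step is a reaction energy of -2.7 kcal/mol, between the minima at either end, the products staying together as one complex. At this level, and from complex to complex, the step is less downhill than the forecaster expected. For the saddle point the computation gives a 5.6 kcal/mol barrier. The blind forecast of 2.0 kcal/mol for the barrier ended up 3.6 kcal/mol too low. A single conformer and arrangement of the partners was followed, and a lower one may exist.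

Next, the geometry, and here it helps to set the pictures side by side. The reactants have an N9-H9 length of 1.05 Å at the reactant end of the path and an N3-H3 distance of 1.05 Å at the path's start. The products have an O10-H3 distance of 0.99 Å at the path's end and an H9-O8 distance of 1.00 Å at the product end. Between these two pictures stands the saddle point, and we can take its two breaking bonds together: N9-H9 in the transition structure, 1.18 Å, is shorter than N3-H3, 1.32 Å.

GFN2-xTB gave the bond orders, of Wiberg's kind.

The two breaking bonds carry an N9-H9 bond order of 0.57 in the transition state and an N3-H3 bond order of 0.39. The bonds from the two oxygens to carbon show an O10-C5 bond order of 1.12 and an O8-C6 bond order of 1.34. The two new bonds have an O10-H3 bond order of 0.48 and an H9-O8 bond order of 0.31.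

Last come the two distances you asked about. The saddle point places H3 at an O10-H3 distance of 1.17 Å at the saddle. The guess of 1.20 Å for O10-H3 ended up 0.03 Å too long. On the other side of the pyridone, the computed structure has an H9-O8 length of 1.34 Å at the saddle point. The guess of 1.40 Å for H9-O8 lay 0.06 Å too long. The potential was trained to match ωB97M-V with def2-TZVPD. The energy of the saddle point was lowered by three tenths of a kcal/mol, to match DFT on similar steps. Zero-point energy is missing from the electronic energies, while a hydrogen moves in this step.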